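Do the two new bonds of this ring grow in one stage, and what does the passage cost in energy? The step is drawn as `c1csc([C:6]#[N+:1][O-:3])c1.C/[CH:7]=[CH:2]/C=O>>C[C@H:7]1[C:6](c2cccs2)=[N:1][O:3][C@@H:2]1C=O`. The step drawn here, read from left to right, is a 1,3-dipolar cycloaddition of a nitrile oxide to an alkene. Partner A is `[O-:3][N+:1]#[C:6]c1cccs1`, which bears N1, O3 and C6, and partner B is `C/[CH:7]=[CH:2]/C=O`, which bears C2 and C7.

Start with the structures. Two bonds form, C6-C7 and O3-C2, and they join the two molecules into a five-membered ring of C6, C7, C2, O3 and N1. C7-C2 drops to a single bond. The link between C6 and N1 is drawn triple on the left and double on the right. C6 carries the thiophene ring, C7 the methyl group and C2 the aldehyde group, so the two alkene carbons bear different groups. Three questions are open. How far has each new bond come at the saddle point? Where does that point lie between the two ends of the path? What does it take to bend each partner into shape?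

By bond order is meant the Wiberg bond order in the IAO basis, by charge the IAO charge, at B3LYP-D3(BJ)/def2-SVP. The optimised saddle point has lengths of 2.12 Å for C6-C7 and 2.34 Å for O3-C2 at the transition state. In the product the ring closes with C6-C7 measuring 1.52 Å at the product end of the path and O3-C2 measuring 1.44 Å. Back at the saddle point, the two contacts carry a bond order of 0.34 for C6-C7 at the transition state and a bond order of 0.20 for O3-C2. In terms of progress, C6-C7 has made 35% of its change in bond order, and O3-C2 has made 21% of its change in bond order. As for the sequence, along the path O3-C2 lags behind C6-C7. The calculation assigns this geometry a synchronicity of 0.75 at the transition state. Within the old framework, the same structure has a bond order of 2.00 for C6-N1 at the transition state, a bond order of 1.52 for C7-C2 and a bond order of 1.42 for O3-N1. The path runs in one stage, and the transition state is early.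

How high does this point stand? Energies are given in electronic energy at ωB97X-D/def2-SVP//B3LYP-D3(BJ)/def2-SVP in the gas phase and a barrier is counted from the separated molecules, unless something else is named. The calculation arrives at a barrier that comes to 11.7 kcal/mol in electronic energy above the separated molecules at ωB97X-D/def2-SVP//B3LYP-D3(BJ)/def2-SVP in the gas phase.

What goes into that climb can be split between the partners at the level of the geometry. The 19.6 kcal/mol of electronic energy to distort partner A, the 6.7 kcal/mol of electronic energy to distort partner B and the electronic interaction energy of -18.2 kcal/mol between them add up to the barrier of 8.1 kcal/mol in electronic energy above the separated molecules at B3LYP-D3(BJ)/def2-SVP in the gas phase. Which partner pays for the bending? The electronic distortion energy of partner B at B3LYP-D3(BJ)/def2-SVP in the gas phase, 6.7 kcal/mol, is smaller than that of partner A, 19.6 kcal/mol. And which pairing of frontier orbitals lies closer in energy? The gap from the HOMO of partner A to the LUMO of partner B at B3LYP-D3(BJ)/def2-SVP, 4.5 eV, is smaller than the gap from the HOMO of partner B to the LUMO of partner A at B3LYP-D3(BJ)/def2-SVP, 5.2 eV.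

Where does the step end? Once the ring has closed, the calculation places the product at a reaction energy of -45.1 kcal/mol in electronic energy between the separate, relaxed molecules of the two sides at ωB97X-D/def2-SVP//B3LYP-D3(BJ)/def2-SVP in the gas phase.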